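`C[CH:4]=[N+:2]=[N-:1].C[C:3](C)=[N:7]C1CC1`

Notes to self on this step. C4-C3 and N1-N7 are the two bonds to make in `C[CH:4]=[N+:2]=[N-:1].C[C:3](C)=[N:7]C1CC1>>C[C@@H:4]1[N:2]=[N:1][N:7](C2CC2)[C:3]1(C)C`. C4-N2 and C3-N7 each drop to a single bond. The step drawn here, read from left to right, is a 1,3-dipolar cycloaddition of a diazo compound to an imine. Partner A is `C[CH:4]=[N+:2]=[N-:1]`, which bears N1, N2 and C4, and partner B is `C[C:3](C)=[N:7]C1CC1`, which bears C3 and N7. C4 carries a methyl group and a hydrogen, C3 carries two methyl groups, and N7 carries the cyclopropyl group. C4 joins C3 and N1 joins N7, so a ring closes through N2. The product holds a five-membered ring.

Open points to work through: how long are the new bonds at the saddle point, how far has each come there, does the path pass through any stop on the way, which way do electrons go between the partners, and what does it cost to bend each partner into shape?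

Start with the geometry. The optimised structure has C4-C3 at 2.13 Å and N1-N7 at 2.19 Å at the transition state. At the other end of the path the product has C4-C3 at 1.55 Å at the product end of the path and N1-N7 at 1.37 Å.

Now for progress, with one convention fixed: by bond order is meant the Wiberg bond order in the IAO basis, by charge the IAO charge, at B3LYP-D3(BJ)/def2-SVP. C4-C3 has covered 44% of the way to its product bond order at the transition state, and N1-N7 has covered 27% of the way to its product bond order. On average the two forming bonds stand at 35% of their change in bond order, and this is an early transition state. Alongside that comes a synchronicity of 0.76 at the transition state. Along the path the bonds change in one stage. And the bonds of the old framework? The saddle point has a bond order of 1.18 for C4-N2 at the transition state and a bond order of 1.47 for C3-N7. The link between the two nitrogens of partner A shows a bond order of 2.32 for N2-N1.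

Which way do the electrons go? For the orbitals, the gap from the HOMO of partner B to the LUMO of partner A at B3LYP-D3(BJ)/def2-SVP, 5.3 eV, is smaller than the gap from the HOMO of partner A to the LUMO of partner B at B3LYP-D3(BJ)/def2-SVP, 5.9 eV. The carbon end of partner A carries -0.25 e on C4 at the reactant end of the path and then -0.13 e on C4 at the transition state. The reacting nitrogen of partner B carries -0.29 e on N7 at the reactant end of the path and then -0.33 e on N7 at the transition state.

On to energies. Here the level is ωB97M-V/def2-TZVP//B3LYP-D3(BJ)/def2-SVP in the gas phase, energies are told in electronic energy and a barrier is measured from the separated molecules, save where something else is named. What does the bending cost? The electronic distortion energy of partner A at B3LYP-D3(BJ)/def2-SVP in the gas phase, 22.5 kcal/mol, is larger than that of partner B, 13.7 kcal/mol. Next comes an electronic interaction energy of -18.3 kcal/mol between the two distorted partners at the transition state at B3LYP-D3(BJ)/def2-SVP in the gas phase. How high is the climb from the separated molecules? The calculation gives a 20.7 kcal/mol barrier in electronic energy above the separated molecules at ωB97M-V/def2-TZVP//B3LYP-D3(BJ)/def2-SVP in the gas phase. Where does the step end? The end point comes with a -29.9 kcal/mol reaction energy in electronic energy between the separate, relaxed molecules of the two sides at ωB97M-V/def2-TZVP//B3LYP-D3(BJ)/def2-SVP in the gas phase.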